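`COC/[C:4](=[CH:6]/[CH:3]=[CH2:1])[CH:7]=[CH2:5]>>COC[C:4]1=[CH:7][CH2:5][CH2:1][CH:3]=[CH:6]1`

`CC(=O)c1ccc(/[C:4](=[CH:6]/[CH:3]=[CH2:1])[CH:7]=[CH2:5])cc1>>CC(=O)c1ccc([C:4]2=[CH:7][CH2:5][CH2:1][CH:3]=[CH:6]2)cc1`

The two reactions shown share their class: either one, taken from left to right as drawn, is a 6 pi electrocyclic ring closure.

One thing separates the two drawings: the group on C4, a methoxymethyl group in the methoxymethyl member and a 4-acetylphenyl group in the 4-acetylphenyl member. On the left-hand side of each reaction stands an open chain of six carbons, in the order C1, C3, C6, C4, C7, C5, with a methylene end at C1 and another at C5. On the right-hand side of each reaction the same six carbons make up a six-membered ring, in which C1 and C5 are neighbouring ring methylenes. Both reactions change the same bonds. C1-C5 forms and closes the ring. C3-C6 rises to a double bond, and C4-C7 rises to a double bond. C1-C3 drops to a single bond, C6-C4 drops to a single bond, and C7-C5 drops to a single bond. The group stands on C4 on both sides, and C4 is an atom whose bonds change. The ends of the new bond lie further off: C5 is two bonds from C4, and C1 is three. In the methoxymethyl member a methylene carbon joins the group to C4, and its oxygen is the next atom along. In the 4-acetylphenyl member a phenyl ring carbon joins the group to C4, and the acetyl group stands para to that attachment.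

Two reaction energies within 1.0 kcal/mol of each other are too close to call; otherwise the more negative one is named as the lower; either member's reaction energy is a difference between the reactant and the product, each at its lowest located minimum: right-hand side less left-hand side; the same structures, those optimised at B3LYP-D3(BJ)/def2-SVP, are used at both levels; the four reaction energies are electronic energies, computed for the gas phase. At B3LYP/def2-SVP the methoxymethyl member shows a reaction energy of -16.7 kcal/mol, the 4-acetylphenyl member one of -18.1 kcal/mol; the difference comes to 1.4 kcal/mol, and the lower value belongs to the 4-acetylphenyl member. For the reaction energy at B3LYP-D3(BJ)/def2-SVP the calculation returns -17.6 kcal/mol for the methoxymethyl member and -18.8 kcal/mol for the 4-acetylphenyl member; the difference comes to 1.2 kcal/mol, and the lower value belongs to the 4-acetylphenyl member. The 4-acetylphenyl member's reaction energy less the methoxymethyl member's equals the energy of an exchange on paper, in which the 4-acetylphenyl member's reaction runs forwards and the methoxymethyl member's backwards. Putting B3LYP-D3(BJ)/def2-SVP in place of B3LYP/def2-SVP shifts the methoxymethyl member's reaction energy by -0.9 kcal/mol and the 4-acetylphenyl member's by -0.7 kcal/mol; with its sign, the difference is -1.4 kcal/mol before and -1.2 kcal/mol after the change, 0.2 kcal/mol apart. Within the class (146 counted pairs from 97 reactions), a reaction energy shifts by 0.8 kcal/mol in the median, a difference by 0.3 kcal/mol (sizes only); eight in ten differences change by 1.0 kcal/mol at most; 98 pairs can be ranked at B3LYP/def2-SVP, and at B3LYP-D3(BJ)/def2-SVP the ranking is unchanged in 95, reversed in none and lost, as too close, in 3; this pair was itself counted for the class. On a further pair from this class, take the difference as it stands at B3LYP/def2-SVP and use that value at B3LYP-D3(BJ)/def2-SVP: eight pairs out of ten stay within 1.0 kcal/mol; the ranking is kept in 95 of 98 ranked pairs; a difference changes by 0.3 kcal/mol in the median, a reaction energy on its own shifts by 0.8 kcal/mol: at least twice as much; the 1.0 kcal/mol reflects how the differences scatter, not how accurate either level is. Held against that rule, this pair's difference changes by 0.2 kcal/mol, within the rule's 1.0 kcal/mol; the 4-acetylphenyl member stays the lower member, at B3LYP/def2-SVP and at B3LYP-D3(BJ)/def2-SVP.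

How often such an estimate holds was counted on some computed cases of the class; for further cases it may hold less often.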